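Student: How long does a molecule like this last before it rearranges?

Start with the bonds. In `[H]/N=C1\C[CH2:6][C:9]1(C)[C-:3]=[NH2+:2]` the methylene carbon C6 is bonded to C9, the ring carbon that carries the methyl group and the side chain of C3 and N2. On the way to `[H]/N=C1\C[CH2:6][C:3]([NH2:2])=[C:9]1C` the bond C6-C9 breaks and the bond C6-C3 forms. C6 moves from C9 to its neighbour C3, and the three reacting atoms make a ring of three at the transition state. C3 enters the ring by this shift, so the four-membered ring of the starting structure becomes a five-membered one, with N2 left outside as an amino group.

How high is the climb, and what does it come to in time? For the convention, energies are given in free energy (low modes after Grimme, 1 M) at ωB97M-V/def2-TZVP//B3LYP-D3(BJ)/def2-SVP in the gas phase, unless something else is named, and a barrier is counted from the minimum at the reactant end of the path. For this shift the computed result is a barrier of 22.3 kcal/mol in free energy (low modes after Grimme, 1 M) above the minimum at the reactant end of the path at ωB97M-V/def2-TZVP//B3LYP-D3(BJ)/def2-SVP in the gas phase.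

Now the two quantities. A rate constant here is what transition state theory gives for such a barrier at one temperature, for the gas phase. A half-life is the time after which half of the starting molecules are left at that rate constant.

Transition state theory gives an Eyring rate constant of 1.2 x 10^-1 s-1 at 353 K (80 °C), from the free energy (low modes after Grimme, 1 M) barrier carried to that temperature. That rate constant yields a half-life of 6.0 s at 353 K (80 °C), from the free energy (low modes after Grimme, 1 M) barrier carried to that temperature. Such a time is counted in seconds. The same treatment leads to a temperature of 22 °C at which the half-life comes to one hour.

Take all of these times with caution. None of these times is sharper than the barrier behind it, and a barrier at this level may be off by 3 to 5 kcal/mol, which at room temperature is a factor of about 160 to 4,600 in rate.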